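Both members carry the same reacting chain, written for the methylamino member as `CN[C:7](=[O:8])[C:9]#[CH:2]>>CN[C+:7]([OH:8])[C:9]#[C-:2]` and for the aziridin-2-yl member as `C1N[C@H]1[C:7](=[O:8])[C:9]#[CH:2]>>C1N[C@H]1[C+:7]([OH:8])[C:9]#[C-:2]`. A terminal alkyne carbon C2 holds the hydrogen H2. C2 is joined through C9 to the carbonyl carbon C7, which bears the oxygen O8. In the step the C2-H2 bond breaks and the O8-H2 bond forms, and the reacting atoms H2, C2, C9, C7 and O8 make a ring of five atoms at the transition state. The product is drawn with a positive formal charge on C7 and a negative one on C2. The one group that varies sits on C7. C7 is bonded to O8, the atom that receives the hydrogen. In `[CH:2]#[C:9][C:7](=[O:8])NC` the atom bonded to C7 is a nitrogen with a methyl group. In `C#CC(=O)[C@H]1CN1` it is a ring carbon of the aziridine, and the ring nitrogen stands one atom away from that carbon.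

From the structures alone, the forecaster reasoned that the barrier would depend on how the growing positive charge at C7 is supported while H2 moves. A nitrogen lone pair directly on C7 was expected to spread that charge, and it should also make O8 reach for the hydrogen readily. The forecaster thought that the same lone pair would stabilise the product end of the path and pull the transition state down with it. The aziridin-2-yl group was expected to offer weaker help, and its ring nitrogen should act mainly by pulling electrons through the bonds. The forecaster held that a somewhat greater acidity of the alkyne hydrogen in the ketone would count for less than these effects.

For the energies that speak to this, barriers are counted from the minimum at the reactant end of the path; unless something else is named they are given in electronic energy, in the gas phase, at ωB97M-V/def2-TZVP//B3LYP-D3(BJ)/def2-SVP. The calculation gives the effect of the change directly: the barrier in electronic energy above the minimum at the reactant end of the path at ωB97M-V/def2-TZVP//B3LYP-D3(BJ)/def2-SVP in the gas phase of the methylamino member lies 3.5 kcal/mol below that of the aziridin-2-yl member. On the order of the two barriers, the blind forecast that the methylamino member would have the lower barrier holds: the barrier in electronic energy above the minimum at the reactant end of the path at ωB97M-V/def2-TZVP//B3LYP-D3(BJ)/def2-SVP in the gas phase for the methylamino member, 75.3 kcal/mol, is lower than that for the aziridin-2-yl member, 78.8 kcal/mol. On the size of the gap, the blind forecast of 5.0 kcal/mol for the gap by which the methylamino member would lie below the other, both barriers taken in electronic energy above the minimum at the reactant end of the path at ωB97M-V/def2-TZVP//B3LYP-D3(BJ)/def2-SVP in the gas phase, came out 1.5 kcal/mol too large, which counts as a hit.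

The end of the step comes next, and here the calculation finds that the reaction energy in electronic energy between the minima at the two ends of the path at ωB97M-V/def2-TZVP//B3LYP-D3(BJ)/def2-SVP in the gas phase for the methylamino member, 42.7 kcal/mol, is lower than that for the aziridin-2-yl member, 45.2 kcal/mol. For the look at the two transition states, by bond order is meant the Wiberg bond order in the IAO basis, at B3LYP-D3(BJ)/def2-SVP. The varied group stands beside O8. O8-H2 and its counterpart C2-H2 are the bonds to ask about, and at the transition state of the methylamino member, C2-H2 is further along than O8-H2. Likewise, at the transition state of the aziridin-2-yl member, C2-H2 is further along than O8-H2. As to the place of the saddle point on the path, the transition state is late in both members. Set side by side, the two members are about the same in the O8-H2 distance, the C2-H2 distance, the share of its change in bond order that O8-H2 has made and the share of its change in bond order that C2-H2 has made, all at the transition state.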